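Bonds to make and break in `CC(C)[N-:7]/[N+:1](C)=[N:8]/C.Cl[C:9]#[CH:3]>>CC(C)[N:7]1[N:1](C)[N:8](C)[CH:3]=[C:9]1Cl`: N8-C3 and N7-C9 form, and nothing is drawn as breaking outright.

The step drawn here, read from left to right, is a 1,3-dipolar cycloaddition of an azimine to an alkyne.

The azimine `C/[N:8]=[N+:1](\C)[N-:7]C(C)C` is a chain of three nitrogens. N7, at one end, carries an isopropyl group and the formal negative charge. N1, in the middle, carries a methyl group and the formal positive charge, and it has a double bond to N8. N8, at the other end, carries a methyl group. The alkyne `[CH:3]#[C:9]Cl` has two unlike ends: C9 carries the chlorine and C3 carries the hydrogen. N8 bonds to the hydrogen-bearing C3, and N7 bonds to the chlorine-bearing C9. N8-N1 drops to a single bond, and C3-C9 drops from a triple to a double bond. The product `CC(C)N1C(Cl)=CN(C)N1C` is a neutral five-membered ring, and each of its three nitrogens carries three single bonds.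

One level serves throughout, B3LYP-D3(BJ)/def2-SVP, and the energies are electronic; no structure was relaxed in a solvent model: each such model acts on the gas-phase geometries as they are; as its zero a barrier has the separated molecules.

For this step a barrier of 12.0 kcal/mol in the gas phase stands beside one of 13.1 kcal/mol in a conductor-like polarizable continuum model of toluene, and the shift is +1.1 kcal/mol.

Looking at all 406 counted steps of this class, eight of ten shifts lie from +0.8 kcal/mol to +3.3 kcal/mol, around a median of +2.0 kcal/mol; this step, itself counted, lies within that span.

As for a further step of this class, to get the barrier in the conductor-like model of toluene, add 2.0 kcal/mol to the one in the gas phase, plus or minus 1.3 kcal/mol, the farthest that the span runs from its median; the margin is on the shift alone, not on how true the continuum model is; the margin of this class is larger than half of its median shift (1.3 kcal/mol against 2.0 kcal/mol): in eight of ten counted steps the barrier shifts the same way, by +0.8 kcal/mol at one end and +3.3 kcal/mol at the other.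

For the step at hand, 12.0 kcal/mol plus 2.0 kcal/mol gives 14.0 kcal/mol; the barrier computed in the conductor-like model of toluene is 13.1 kcal/mol, a distance of 0.9 kcal/mol, inside the margin; had nothing been added, 1.1 kcal/mol would lie between the two.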